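Let us start with what is on the board. The reactant is a five-membered ring holding a sulfonyl group and one carbon-carbon double bond: `CC(C)C[C@@H:6]1[CH:9]=[CH:1][CH2:2][S:3]1(=O)=O`. S3 carries two oxygens and is bonded to both C6 and C2. C6 bears an isobutyl group and stands next to the alkene carbon C9, while C2 is a methylene next to the alkene carbon C1. In this step C6-S3 and C2-S3 break, and sulfur dioxide leaves. C6-C9 rises to a double bond, C1-C2 rises to a double bond, and C9-C1 drops to a single bond, which leaves us with the diene `C=C/C=C\CC(C)C`.

There is one saddle point here, and we want its height. But which kind of energy do we quote, and from which point do we count?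

Let us agree on a convention: unless something else is named, an energy here is an electronic energy at ωB97M-V/def2-TZVP on geometries from B3LYP-D3(BJ)/def2-SVP in the gas phase, and a barrier is counted from the reactant at its lowest located minimum. On that footing the step has a 37.9 kcal/mol barrier in electronic energy above the reactant at its lowest located minimum at ωB97M-V/def2-TZVP//B3LYP-D3(BJ)/def2-SVP in the gas phase.

What do we get once zero-point energy enters? The step now shows a 35.7 kcal/mol barrier in electronic energy with zero-point energy above the reactant at its lowest located minimum at ωB97M-V/def2-TZVP//B3LYP-D3(BJ)/def2-SVP in the gas phase.

What about enthalpy? By the enthalpy of activation we mean the enthalpy of the saddle point minus the enthalpy of the reactant, each with its zero-point and thermal energy included. For our ring, the calculation gives a 36.3 kcal/mol barrier in enthalpy above the reactant at its lowest located minimum at ωB97M-V/def2-TZVP//B3LYP-D3(BJ)/def2-SVP in the gas phase.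

And free energy? Here we have a 34.3 kcal/mol barrier in free energy (harmonic, 1 atm) above the reactant at its lowest located minimum at ωB97M-V/def2-TZVP//B3LYP-D3(BJ)/def2-SVP in the gas phase.

What about the treatment of the low modes? With that treatment changed, the step has a 34.8 kcal/mol barrier in free energy (low modes after Grimme, 1 atm) above the reactant at its lowest located minimum at ωB97M-V/def2-TZVP//B3LYP-D3(BJ)/def2-SVP in the gas phase.

The standard state is our remaining switch. It brings us to a 34.3 kcal/mol barrier in free energy (harmonic, 1 M) above the reactant at its lowest located minimum at ωB97M-V/def2-TZVP//B3LYP-D3(BJ)/def2-SVP in the gas phase, and to a 34.8 kcal/mol barrier in free energy (low modes after Grimme, 1 M) above the reactant at its lowest located minimum at ωB97M-V/def2-TZVP//B3LYP-D3(BJ)/def2-SVP in the gas phase.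

That leaves the starting point of the count. The path has a minimum of its own at the reactant end. Counting from there, back in electronic energy, the calculation arrives at a 35.7 kcal/mol barrier in electronic energy above the minimum at the reactant end of the path at ωB97M-V/def2-TZVP//B3LYP-D3(BJ)/def2-SVP in the gas phase.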